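Which groups sit on the reacting atoms of `[CH:5]#[N+:7][CH2-:4].CC(=O)O[CH:6]=[CH2:3]>>CC(=O)O[C@@H:6]1[CH:5]=[N:7][CH2:4][CH2:3]1`? In the alkene `CC(=O)O[CH:6]=[CH2:3]`, C6 bears the acetoxy group and one hydrogen, and C3 is a methylene end. In `[CH:5]#[N+:7][CH2-:4]`, C5 bears one hydrogen and is triply bonded to N7, the atom with the formal plus charge; C4 is a methylene carbon with the formal minus charge, singly bonded to N7.

As drawn, from left to right, this step is a 1,3-dipolar cycloaddition of a nitrile ylide to an alkene.

Which bonds change? C5-C6 forms and C4-C3 forms, and C6-C3 drops to a single bond.

What is new in the product? The molecule `CC(=O)O[C@@H:6]1[CH:5]=[N:7][CH2:4][CH2:3]1` holds a five-membered ring with one nitrogen in it and carries no formal charge. C5 now bears a double bond to N7, and C6 is a ring stereocentre bearing the acetoxy group.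

The geometries come from B3LYP-D3(BJ)/def2-SVP; the barriers, electronic energies in the gas phase, count from the separated molecules. Between B3LYP/def2-SVP and B3LYP-D3(BJ)/def2-SVP this step's barrier moves by -5.7 kcal/mol: from 10.5 kcal/mol to 4.8 kcal/mol. In its class 250 steps are computed alike, median move -7.2 kcal/mol; eight of ten moves range from -8.7 kcal/mol to -6.1 kcal/mol: this step lies over the upper end of that span. For a next step computed alike, put the B3LYP-D3(BJ)/def2-SVP barrier at the B3LYP/def2-SVP barrier plus the class's median, allowance 1.5 kcal/mol: among the steps counted the allowance covered eight of ten or more. With no median added, this step's two barriers, 10.5 kcal/mol and 4.8 kcal/mol, are 5.7 kcal/mol apart; adding the median gives 3.3 kcal/mol and leaves 1.5 kcal/mol: within the allowance; that allowance is the span's longer side from the median: a step can lie beyond the end nearer the median and within the allowance. The 250 steps counted include this step.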